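I start with the drawing: `CC(=O)[N:6]1[O:4][CH:7]1N`. A ring of three atoms holds N6, O4 and C7. N6 carries an acetyl group outside the ring. C7 carries one hydrogen and an amino group. O4 has only its two ring neighbours.

Now the other side: `CC(=O)[N:6]([O-:4])[CH:7]=[NH2+]`. The ring is gone. O4 still sits on N6 and is drawn with a negative charge. The amino nitrogen is drawn with a positive charge and a double bond to C7. So I commit to the bond list. C7-O4 breaks. That is the only bond that is drawn as cut, and no new bond is drawn between atoms that were apart. As drawn, the reacting atoms are the ring atoms C7 and O4, together with the amino nitrogen.

What would one make of this from the structures alone? The forecaster reasoned that the electron pair of the breaking bond would go to O4. It reasoned that the amino lone pair would move toward C7 as that carbon is left short of electrons. The forecaster thought the acetyl group on N6 would help to take up the negative charge. To the forecaster, these helpers and the opening of the small ring should keep the cost down. Against that, the forecaster argued that separated charges would be poorly paid for with no medium around them. It reasoned that the product would therefore offer no great drop in energy, so the transition state should look like the product and come late. The forecaster pictured the donation and the cleavage as a single motion, so it expected one continuous stage. Weighing the ring opening against the charge separation, it guessed a barrier in the middle range.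

Now I walk the path. I fix my conventions before any number: energies are given in electronic energy at B3LYP-D3(BJ)/def2-SVP in the gas phase, unless something else is named, and a barrier is counted from the minimum at the reactant end of the path. Also, by bond order is meant the Wiberg bond order in the IAO basis.

I watch one thing, the distance between C7 and O4. My opening stop on the walk: at 28% of the stretch of the path in which the bonds change the electronic energy at B3LYP-D3(BJ)/def2-SVP in the gas phase is 6.2 kcal/mol above the minimum at the reactant end of the path, with C7-O4 at 1.66 Å (bond order 0.67).

I keep my eye on the same pair of atoms and move on toward the top. There, at 91% of that stretch the energy is 20.5 kcal/mol, with C7-O4 at 2.07 Å (bond order 0.32).

Where does the saddle point lie on this stretch? The transition state comes at 91% of the stretch of the path in which the bonds change. On its position, the blind forecast that the transition state would be late holds: judged by how far the bond changes have come, the transition state is late.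

How many stages does the walk have? The forecast that the path would run in one stage holds: the path runs in one stage.

How high is the top? Along this path I read a 20.5 kcal/mol barrier in electronic energy above the minimum at the reactant end of the path at B3LYP-D3(BJ)/def2-SVP in the gas phase. On the same geometries, the second method yields a 24.2 kcal/mol barrier in electronic energy above the minimum at the reactant end of the path at ωB97M-V/def2-TZVP//B3LYP-D3(BJ)/def2-SVP in the gas phase.

As for the height, the blind forecast of 20.0 kcal/mol for the barrier in electronic energy above the minimum at the reactant end of the path at B3LYP-D3(BJ)/def2-SVP in the gas phase lies 0.5 kcal/mol under the calculated value and counts as a hit.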